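Reading the groups at the reacting atoms straight off the drawing: `[CH3:5][OH:4].CC(=O)OC[C:2](C(F)F)=[O:1]>>[CH2:5]=[O:4].CC(=O)OC[C@@H:2](C(F)F)[OH:1]`. The step drawn here, read from left to right, is an uncatalysed transfer of two hydrogens from an alcohol to a carbonyl group.

The alcohol is methanol. Its carbon C5 carries three hydrogens, H5 among them, and no group beyond those and O4. Its oxygen O4 carries H4 and nothing else besides C5. So the two reacting hydrogens stand on neighbouring atoms of one molecule, H5 on carbon and H4 on oxygen.

The carbonyl partner is a ketone, with C2 double-bonded to O1, and O1 has no other neighbour. C2 has two carbon substituents. One is a difluoromethyl group: a single carbon with two fluorines and a hydrogen, directly on C2. The other is a methylene carbon, joined through an oxygen to an acetyl group, which puts an acetate ester one carbon away from C2. That ester has a carbonyl group of its own, drawn the same on both sides of the arrow. The reacting carbonyl group is C2-O1.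

Now the bonds, between the named atoms. H5-C5 breaks and H5-C2 forms. O4-H4 breaks and H4-O1 forms. C5-O4 rises to a double bond, and C2-O1 drops to a single bond. Every carbon, oxygen and fluorine atom keeps its neighbours, and the carbon-fluorine bonds and the ester stay as drawn. Two separate molecules stand on the left of the arrow and two on the right.

New on the right are formaldehyde, with its carbon-oxygen double bond, and a secondary alcohol. Its carbon C2 now bears a hydrogen, a hydroxyl group, the difluoromethyl group and the methylene carbon. Those are four different substituents, so C2 is a stereocentre, drawn as one configuration.

B3LYP-D3(BJ)/def2-SVP for energies, geometries and harmonic frequencies alike, ideal gases at 298.15 K and 1 atm each; in this class two molecules meet at the saddle point, and barriers count from the separated molecules. A Gibbs free energy of activation adds to the electronic barrier the changes in zero-point energy, thermal enthalpy and, times minus the temperature, entropy. A correction of +10.6 kcal/mol leads from 17.3 kcal/mol in electronic energy to 27.9 kcal/mol in free energy. The entropy term alone comes to +14.1 kcal/mol: at the saddle point two molecules move as one unit, and free motion has turned into vibration. In the 91 reactions counted for this class the median correction is +9.7 kcal/mol, four in five from +8.9 kcal/mol to +10.4 kcal/mol; here it lies over that range. Adding 9.7 kcal/mol to the electronic barrier of each of these reactions gave the one in free energy to within 0.8 kcal/mol in at least four cases in five: the margin to keep. This reaction's own sum, 27.0 kcal/mol, misses the computed 27.9 kcal/mol by 0.9 kcal/mol: outside the margin. With the geometries unchanged, a better level, ωB97M-V/def2-TZVP, gives this step an electronic barrier of 27.9 kcal/mol.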